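`CC[C:5](=[O:4])/[CH:6]=[C:7](/C)[O:9][C:2](=O)c1cc(F)cc(F)c1`

The question is which bonds change in the step below, how high its barrier is and where its transition state lies.

C2 is the carbonyl carbon of a benzoyl group whose ring carries two fluorine atoms. O9 links C2 to C7, and C7 bears a methyl group and a double bond to C6. C6 carries one hydrogen and is bound to C5, which bears an ethyl group and the ketone oxygen O4. As drawn, the step reads `CC[C:5](=[O:4])/[CH:6]=[C:7](/C)[O:9][C:2](=O)c1cc(F)cc(F)c1>>CC/[C:5]([O:4][C:2](=O)c1cc(F)cc(F)c1)=[CH:6]/[C:7](C)=[O:9]`.

As drawn, from left to right, this step is a 1,5-shift of an acyl group between the two oxygens of an enol ester of a 1,3-dicarbonyl compound.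

O4-C2 forms and O9-C2 breaks. In the drawing, C5-C6 and C7-O9 each rise to a double bond, while O4-C5 and C6-C7 each drop to a single bond.

The forecaster reasoned that O4 would be nucleophilic enough to add to C2. The two fluorine atoms should make C2 more electrophilic, and that should lower the barrier somewhat. O9 should then be able to depart, with the charge on it spread back through C7, C6 and C5 onto O4. The forecaster expected addition to lead, and it expected O4-C2 to shorten before O9-C2 lengthened appreciably. The path was expected to run as one continuous stage through a single transition state. The forecaster reasoned that reactant and product differed only in which ketone carried the enol ester, so the change should be close to thermoneutral and the transition state should sit near the midpoint.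

Now the path. What follows is electronic energy at B3LYP-D3(BJ)/def2-SVP in the gas phase wherever nothing else is named, with each barrier counted from the minimum at the reactant end of the path. By bond order is meant the Wiberg bond order in the IAO basis, by charge the IAO charge.

Where does the transition state lie? The transition state comes at 52% of the stretch of the path in which the bonds change. The blind forecast that the transition state would be central holds: judged by how far the bond changes have come, the transition state is central. Look at C2 between O4 and O9: at 52% of the stretch of the path in which the bonds change the electronic energy at B3LYP-D3(BJ)/def2-SVP in the gas phase is 14.9 kcal/mol above the minimum at the reactant end of the path, with O4-C2 at 1.69 Å (bond order 0.52), O9-C2 at 1.69 Å (0.52).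

How high is the climb? The calculation gives a barrier of 14.9 kcal/mol in electronic energy above the minimum at the reactant end of the path at B3LYP-D3(BJ)/def2-SVP in the gas phase. Beside it stands a barrier of 15.5 kcal/mol in electronic energy above the minimum at the reactant end of the path at ωB97M-V/def2-TZVP//B3LYP-D3(BJ)/def2-SVP in the gas phase. For the height, the blind forecast of 22.0 kcal/mol for the barrier in electronic energy above the minimum at the reactant end of the path at B3LYP-D3(BJ)/def2-SVP in the gas phase came out 7.1 kcal/mol too high.

Do O4-C2 and O9-C2 change together or one after the other? The blind forecast that O4-C2 would change before O9-C2 along the path does not hold: along the path O4-C2 and O9-C2 change together. O4-C2 reaches half of its change at 50% of the stretch of the path in which the bonds change, and O9-C2 reaches half of its change at 52% of that stretch. Regarding the profile, the blind forecast that the path would run in one stage holds: the path runs in one stage.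

Next, look at O9 and C2 once more: at 98% of the stretch of the path in which the bonds change the electronic energy at B3LYP-D3(BJ)/def2-SVP in the gas phase is 4.5 kcal/mol above the minimum at the reactant end of the path, with O4-C2 at 1.40 Å (bond order 0.92), O9-C2 at 2.33 Å (0.07).

The point at 98% of that stretch is not the path's end: its energy stands 3.9 kcal/mol above the minimum at the product end of the path. The step has a reaction energy in electronic energy between the minima at the two ends of the path at B3LYP-D3(BJ)/def2-SVP in the gas phase that comes to 0.6 kcal/mol.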